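`O=C1C[O:6][C@@H:3]2[C@H]1[CH2:5]2`

An ether oxygen, O6, sits on C3, and a carbonyl group stands one ring carbon away from C3 in `O=C1C[O:6][C@@H:3]2[C@H]1[CH2:5]2>>O=C1C[O+:6]=[C-:3][C@H]1[CH3:5]`. A class means here the same pattern of bonds that form, break or change their order, between the same elements; its members are steps of two public data sets, computed anew.

What is the reactant? It is a single bicyclic molecule. A five-membered ring runs through O6, C3, a ring methine carbon, the carbonyl carbon and a ring methylene carbon, making it a cyclic ketone and a cyclic ether at once. C3 and the methine carbon are shared with a three-membered ring, which C5 completes.

What does each reacting atom bear? C3 carries H3, O6, C5 and the methine carbon, and it is a stereocentre as drawn. C5 is a methylene carbon, bonded to C3 and to the methine carbon. O6 is bonded to C3 and to the ring methylene carbon beside the carbonyl group. The methine carbon, also a stereocentre, links C3 and C5 to the carbonyl carbon.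

Which bonds change? C3-H3 breaks and C3-C5 breaks. C5-H3 forms, which carries H3 from C3 over to C5. O6-C3 rises to a double bond. The carbonyl group and the ring methylene carbon hold no bond that changes.

What do the reacting atoms make up at the saddle point? C3, C5 and H3 make up a ring of three atoms there, and O6-C3 lies outside it.

What is new in the product? The three-membered ring is gone and the five-membered ring remains, now with a methyl group, C5, on the methine carbon. C3 bears a formal negative charge and has O6 and the methine carbon as its two neighbours, and O6 bears a formal positive charge.

On geometries from B3LYP-D3(BJ)/def2-SVP throughout: electronic energies in the gas phase, with barriers from the minimum at the reactant end of the path. From B3LYP/def2-SVP to B3LYP-D3(BJ)/def2-SVP this step's barrier goes from 59.8 kcal/mol to 59.7 kcal/mol: by -0.1 kcal/mol. Eight of ten of the 223 steps of its class computed alike show a move between -0.6 kcal/mol and +0.2 kcal/mol, with a median of -0.3 kcal/mol: this step lies inside that span. Between B3LYP/def2-SVP and B3LYP-D3(BJ)/def2-SVP the class's median move is small, -0.3 kcal/mol: on a next step of this class computed alike it is the allowance that counts: 0.5 kcal/mol around the barrier at B3LYP/def2-SVP with the median added, as in eight of ten or more of these steps. For this step too the sum came within the allowance: 59.5 kcal/mol, 0.2 kcal/mol from its barrier at B3LYP-D3(BJ)/def2-SVP; taken as it is, the barrier at B3LYP/def2-SVP misses that at B3LYP-D3(BJ)/def2-SVP by 0.1 kcal/mol; this step is itself among the 223 steps counted.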